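The drawing gives the groups at the reacting atoms: `[BH3-:1][NH3+:7].COC[CH:5]=[O:8]>>[BH2:1][NH2:7].COC[CH2:5][OH:8]`. As drawn, from left to right, this step is a transfer of two hydrogens from an amine borane to a carbonyl group. On the left stands ammonia borane, `[BH3-:1][NH3+:7]`, with B1 bonded to N7; B1 carries three hydrogens, H1 among them, and a formal negative charge, while N7 carries three hydrogens, H7 among them, and a formal positive charge. Beside it stands methoxyacetaldehyde, `COC[CH:5]=[O:8]`, an aldehyde: C5 bears one hydrogen, the double bond to O8, and a methylene group that carries the methoxy group. On the right stand aminoborane, `[BH2:1][NH2:7]`, uncharged as drawn, with two hydrogens on B1 and two on N7, and the alcohol `COC[CH2:5][OH:8]`, whose hydroxyl group sits on C5. New on the product side are H1-C5 and H7-O8; B1-H1 and H7-N7 are lost. C5-O8 drops to a single bond. The energies are electronic, in the gas phase; one set of geometries, optimised at B3LYP-D3(BJ)/def2-SVP, serves both levels; each reaction energy is taken between the separate, relaxed molecules of the two sides. For this step the calculation gives a reaction energy of -30.2 kcal/mol at M06-2X/def2-TZVP and of -27.8 kcal/mol at ωB97M-V/def2-TZVP, a shift of +2.4 kcal/mol. For this class (296 counted steps), the same change of level shifts the reaction energy by +2.3 kcal/mol in the median, by +2.0 kcal/mol to +2.7 kcal/mol in eight of ten; among those counted, this step lies inside that span. For a further step in this class, the estimate of the reaction energy at ωB97M-V/def2-TZVP is the value at M06-2X/def2-TZVP plus 2.3 kcal/mol; the margin is 0.4 kcal/mol, that span's farthest reach from its median; the margin is on the shift between the two levels alone, not on how accurate either level is. This step by the rule: -30.2 kcal/mol plus 2.3 kcal/mol comes to -27.9 kcal/mol; the value computed at ωB97M-V/def2-TZVP is -27.8 kcal/mol; the difference, 0.1 kcal/mol, is inside the margin.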